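`C[C:4](=[C:6](O)O)/[C:2](O)=[CH:9]\C`

The bonds to be made and broken lie among C2, C4, C6 and C9 of the reaction `C[C:4](=[C:6](O)O)/[C:2](O)=[CH:9]\C>>C[C:4]1=[C:2](O)[CH:9](C)[C:6]1(O)O`. The class of this step gathers steps that start from one molecule, drawn from a public data set and recomputed alike, in each of which, as here, a carbon-carbon bond forms, a carbon-carbon single bond becomes a double bond and two carbon-carbon double bonds become single bonds. Of a structure only the changing bonds, and which of them have an atom in common, decide on membership; 10 non-hydrogen atoms is the largest member's size. The reactant holds four carbons in a row, C9, C2, C4 and C6, in which the double bonds C2-C9 and C4-C6 are joined through the single bond C2-C4. C9 at one end of this row bears a hydrogen and a methyl group, C2 a hydroxyl group, C4 a methyl group, and C6 at the other end two hydroxyl groups. The end atoms C6 and C9 are the atoms that must join, and C6-C9 is the one new bond. Nothing breaks outright: C2-C9 drops to a single bond, C4-C6 drops to a single bond, and C2-C4 rises to a double bond. The product is a cyclobutene: a four-membered carbon ring closed by C6-C9, with its double bond now at C2-C4, C9 a saturated ring carbon carrying hydrogen and methyl, and C6 a saturated ring carbon carrying both hydroxyl groups. Gas phase, electronic energies, barriers from the minimum at the reactant end of the path; the geometries come from B3LYP-D3(BJ)/def2-SVP. -2.1 kcal/mol: by so much this step's barrier moves from M06-2X/def2-TZVP, 46.5 kcal/mol, to ωB97M-V/def2-TZVP, 44.4 kcal/mol. For that change the class's median is -1.5 kcal/mol over 388 steps computed alike; eight of ten lie between -1.9 kcal/mol and -1.1 kcal/mol; this step lies under the lower end of that span. With the median of the class added, the barrier at M06-2X/def2-TZVP met the one at ωB97M-V/def2-TZVP within 0.4 kcal/mol in eight of ten or more of the counted steps; the same sum and allowance serve for a next step computed alike. With nothing added this step's barrier at M06-2X/def2-TZVP lies 2.1 kcal/mol from the one at ωB97M-V/def2-TZVP; the class's median brings it to 45.0 kcal/mol, which is 0.6 kcal/mol off: outside the allowance. This step belongs to the 388 steps counted.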